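`C/[CH:1]=[N+:3](/C)[O-:8].FC(F)[C:9]1=[CH:7]CCC1`

How high is the barrier of this step, and how far does that number differ from one level of theory to another?

Two bonds have to be made, C1-C9 and O8-C7, in the step `C/[CH:1]=[N+:3](/C)[O-:8].FC(F)[C:9]1=[CH:7]CCC1>>C[C@@H:1]1[N:3](C)[O:8][C@@H:7]2CCC[C@:9]12C(F)F`. C1-N3 drops to a single bond, and C9-C7 drops to a single bond. Look at the left-hand molecule: C1 carries a methyl group and a hydrogen, while N3 carries a methyl group and O8, with a formal plus charge on N3 and a formal minus charge on O8. The double bond of the other molecule lies in a ring of five carbon atoms, and the difluoromethyl group stands on C9. C1 joins C9 and O8 joins C7, so a new ring closes onto the carbon ring. The step drawn here, read from left to right, is a 1,3-dipolar cycloaddition of a nitrone to an alkene. The group on the reacting carbon of the ring sits under the dipole's middle atom, and the ring that holds the reacting double bond points away from that atom.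

At the saddle point the reacting atoms form a ring of five atoms. That saddle point and the minima on both sides were optimised at B3LYP-D3(BJ)/def2-SVP. Every other level here is a single point on those geometries. How high is the barrier at the geometry's own level? What do the other levels give for the same structures, and how far does each lie from that first number?

For what follows, here the level is B3LYP-D3(BJ)/def2-SVP in the gas phase, energies are told in electronic energy and a barrier is measured from the separated molecules, save where something else is named. The calculation arrives at a barrier of 8.4 kcal/mol at B3LYP-D3(BJ)/def2-SVP in the gas phase, in electronic energy, above the separated molecules.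

Now the other levels, one basis set and then one functional at a time. The same structures yield a barrier of 19.7 kcal/mol at B3LYP/6-31G(d)//B3LYP-D3(BJ)/def2-SVP in the gas phase, in electronic energy, above the separated molecules. Then comes a barrier of 19.4 kcal/mol at B3LYP/def2-SVP//B3LYP-D3(BJ)/def2-SVP in the gas phase, in electronic energy, above the separated molecules. The last level in this series gives a barrier of 10.7 kcal/mol at ωB97X-D/def2-SVP//B3LYP-D3(BJ)/def2-SVP in the gas phase, in electronic energy, above the separated molecules.

What about the two ends of the step? The geometry's own level puts the step at a reaction energy of -33.5 kcal/mol at B3LYP-D3(BJ)/def2-SVP in the gas phase, in electronic energy, between the separate, relaxed molecules of the two sides. The same structures yield a reaction energy of -24.3 kcal/mol at B3LYP/6-31G(d)//B3LYP-D3(BJ)/def2-SVP in the gas phase, in electronic energy, between the separate, relaxed molecules of the two sides. Then comes a reaction energy of -23.6 kcal/mol at B3LYP/def2-SVP//B3LYP-D3(BJ)/def2-SVP in the gas phase, in electronic energy, between the separate, relaxed molecules of the two sides. The series closes with a reaction energy of -40.2 kcal/mol at ωB97X-D/def2-SVP//B3LYP-D3(BJ)/def2-SVP in the gas phase, in electronic energy, between the separate, relaxed molecules of the two sides.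

How far, then, does each barrier lie from the one at the geometry's own level? Taking the levels in the same order, in electronic energy in the gas phase, the change from B3LYP-D3(BJ)/def2-SVP to B3LYP/6-31G(d)//B3LYP-D3(BJ)/def2-SVP raises the barrier, counted from the separated molecules, by 11.3 kcal/mol. Next, in electronic energy in the gas phase, the change from B3LYP-D3(BJ)/def2-SVP to B3LYP/def2-SVP//B3LYP-D3(BJ)/def2-SVP raises the barrier, counted from the separated molecules, by 11.0 kcal/mol. Lastly, in electronic energy in the gas phase, the change from B3LYP-D3(BJ)/def2-SVP to ωB97X-D/def2-SVP//B3LYP-D3(BJ)/def2-SVP raises the barrier, counted from the separated molecules, by 2.3 kcal/mol. Outside that comparison, ωB97M-V/def2-TZVP, which benchmarks usually find more accurate, gives this step a barrier of 14.9 kcal/mol and a reaction energy of -36.1 kcal/mol on the same geometries.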